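`Br[C:1]#[N+:3][O-:5].C=CC(=O)[CH:7]=[CH2:2]`

Bonds to make: C1-C7 and O5-C2, and none breaks outright in the reaction as drawn, `Br[C:1]#[N+:3][O-:5].C=CC(=O)[CH:7]=[CH2:2]>>C=CC(=O)[C@@H:7]1[C:1](Br)=[N:3][O:5][CH2:2]1`. As drawn, from left to right, this step is a 1,3-dipolar cycloaddition of a nitrile oxide to an alkene.

One molecule, `[O-:5][N+:3]#[C:1]Br`, is a short chain: bromine on C1, C1 triple-bonded to N3, and N3 singly bonded to O5. N3 carries a formal positive charge and O5 a formal negative one. C1 bears nothing beyond the bromine and N3. The partner, `C=CC(=O)[CH:7]=[CH2:2]`, is a ketone with a vinyl group on each side of its carbonyl carbon. One of these vinyl groups reacts. Its inner carbon, C7, bears one hydrogen and is bonded to the carbonyl carbon; its outer carbon, C2, is a methylene end with two hydrogens. The other vinyl group and the carbonyl take no part in the bond changes.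

The labels give the pairing: C1 joins C7, the carbon on the carbonyl, and O5 joins the methylene end C2. C1-N3, drawn triple, drops to a double bond. C7-C2, drawn double, drops to a single bond. O5-N3 is drawn as a single bond on both sides. Nothing is lost from either molecule: every atom of both reactants ends up in the one product.

That product, `C=CC(=O)[C@H:7]1[CH2:2][O:5][N:3]=[C:1]1Br`, has a new ring closed through C7, C1, N3, O5 and C2, and it carries no formal charges. C1 now bears C7 beside its bromine, O5 now bears C2, and C7 is a stereocentre holding the carbonyl with its remaining vinyl group.

Gas phase, electronic energies, barriers from the separated molecules; the geometries come from B3LYP-D3(BJ)/def2-SVP. This step's barrier reads 3.8 kcal/mol at B3LYP-D3(BJ)/def2-SVP and 8.4 kcal/mol at ωB97M-V/def2-TZVP, a move by +4.6 kcal/mol. The class's own record, 1,453 steps computed alike: a median move of +4.9 kcal/mol, eight of ten from +3.8 kcal/mol to +5.7 kcal/mol: this step lies inside that span. What to allow for on a next step of this class computed alike: 1.1 kcal/mol around the barrier at B3LYP-D3(BJ)/def2-SVP with the class's median added, as in eight of ten or more of these steps. For this step too the sum came within the allowance: 8.7 kcal/mol, 0.3 kcal/mol from its barrier at ωB97M-V/def2-TZVP.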